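Start with the groups on and next to the reacting atoms in `N#Cc1cccc([C@@H:2]([F:8])[CH2:4][SiH3:7])c1>>N#Cc1cccc([CH:2]=[CH2:4])c1.[F:8][SiH3:7]`. The step drawn here, read from left to right, is a four-centre beta-elimination of a 2-substituted ethylsilane. What sits on C2? You find the fluorine F8, one hydrogen and a benzene ring, and that ring carries a cyano group meta to the side chain. C2 is a stereocentre, drawn with one defined configuration. And what sits on C4? It has two hydrogens and a silyl group, whose silicon Si7 bears three hydrogens of its own. You can see that the fluorine and the silicon stand on neighbouring carbons, joined by the single bond C4-C2. Which bonds change? C2-F8 breaks, Si7-C4 breaks and Si7-F8 forms. What is new on the right? C4-C2 rises to a double bond in `[CH2:4]=[CH:2]c1cccc(C#N)c1`, where C2 now bears the ring and one hydrogen and C4 bears two hydrogens. Si7 now bears F8 beside its three hydrogens, as the separate molecule `F[SiH3]`. Counted from the reactant at its lowest located minimum: electronic energies, gas phase, geometries from B3LYP-D3(BJ)/def2-SVP throughout. Between B3LYP-D3(BJ)/def2-SVP and B3LYP-D3(BJ)/def2-TZVP this step's barrier moves by -3.9 kcal/mol: from 33.1 kcal/mol to 29.2 kcal/mol. That move has a median of -2.5 kcal/mol in its class (114 steps computed alike) and runs from -4.6 kcal/mol to -1.9 kcal/mol in eight of ten: this step lies inside that span. For a next step of this class computed alike, add the class's median to its barrier at B3LYP-D3(BJ)/def2-SVP and allow 2.1 kcal/mol either way for the barrier at B3LYP-D3(BJ)/def2-TZVP: in the class itself that held for eight of ten or more of the steps. If nothing is added, this step's barrier at B3LYP-D3(BJ)/def2-SVP is 3.9 kcal/mol off the one at B3LYP-D3(BJ)/def2-TZVP; with the median added the sum reads 30.6 kcal/mol and misses by 1.4 kcal/mol: within the allowance. This step is one of the 114 steps counted.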